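Let us begin at the board with what sits on the reacting atoms. Here is one molecule, `C/[N+:2]([CH2-:3])=[CH:7]\c1ccc(F)cc1`, and here is the other, `Cl[C:8]#[CH:9]`. Take the nitrogen: N2 carries a methyl group and a formal positive charge. One of its carbons, C3, is a bare methylene end with a formal negative charge. Its other carbon, C7, is joined to it by a double bond and carries one hydrogen and a fluorophenyl group. In the other molecule the two carbons of the triple bond differ as well: C8 carries the chlorine and C9 carries a hydrogen. Each molecule has two unlike ends, so two ways of joining them lie open.

One way runs like this: `C/[N+:2]([CH2-:3])=[CH:7]\c1ccc(F)cc1.Cl[C:8]#[CH:9]>>C[N:2]1[CH2:3][C:8](Cl)=[CH:9][C@@H:7]1c1ccc(F)cc1`. Here C7-C9 forms and C3-C8 forms, and the path goes by the name substituted carbon at unsubstituted carbon. It ends in `C[N:2]1[CH2:3][C:8](Cl)=[CH:9][C@@H:7]1c1ccc(F)cc1`, where C8 with its chlorine is bonded to C3, and C9 with its hydrogen is bonded to C7. The other way runs like this: `C/[N+:2]([CH2-:3])=[CH:7]\c1ccc(F)cc1.Cl[C:8]#[CH:9]>>C[N:2]1[CH2:3][CH:9]=[C:8](Cl)[C@H:7]1c1ccc(F)cc1`. Here C7-C8 forms and C3-C9 forms, on the path named substituted carbon at substituted carbon. It ends in `C[N:2]1[CH2:3][CH:9]=[C:8](Cl)[C@H:7]1c1ccc(F)cc1`, with the fluorophenyl group and the chlorine on neighbouring ring carbons, C7 and C8. Both products hold a ring of five atoms: N2, C3, C8, C9 and C7. In both, C7-N2 drops to a single bond and the triple bond C8-C9 becomes a double bond.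

What would one expect from these drawings alone? The forecaster reasoned that the fluorophenyl group would draw charge into its ring and leave C3 the more nucleophilic end. It argued that the chlorine on C8 would make C9 the natural site for a nucleophile. The forecaster thought that pairing C3 with C9 would give the best orbital match. The forecaster judged that the aryl group and the chlorine on adjacent carbons would bring a cost, and it reasoned that this contact would be only partly developed at the transition state. The forecaster expected that the substituted carbon at substituted carbon path would have the lower barrier.

Energies are given in electronic energy at ωB97M-V/def2-TZVP//B3LYP-D3(BJ)/def2-SVP in the gas phase and a barrier is counted from the separated molecules, unless something else is named. The blind forecast that the substituted carbon at substituted carbon path would have the lower barrier does not hold: the barrier in electronic energy above the separated molecules at ωB97M-V/def2-TZVP//B3LYP-D3(BJ)/def2-SVP in the gas phase on the substituted carbon at substituted carbon path, -1.7 kcal/mol, and that on the substituted carbon at unsubstituted carbon path, -1.6 kcal/mol, are about the same.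

Now the gap itself: the barrier in electronic energy above the separated molecules at ωB97M-V/def2-TZVP//B3LYP-D3(BJ)/def2-SVP in the gas phase of the substituted carbon at unsubstituted carbon path and that of the substituted carbon at substituted carbon path lie 0.1 kcal/mol apart, which counts as about the same. Where does that leave the fork? The substituted carbon at substituted carbon path and the substituted carbon at unsubstituted carbon path lie too close to name a winner.

Let us go to the saddle points and look at how each one is built. At each, the reacting atoms form a ring of five atoms. Bond orders are Wiberg bond orders in the IAO basis and charges are IAO charges, at B3LYP-D3(BJ)/def2-SVP. The transition state is early in both paths.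

Take the substituted carbon at substituted carbon path, with its pair of new bonds C3-C9 and C7-C8. C3-C9 and C7-C8 are about equally far along at the transition state of the substituted carbon at substituted carbon path. We mark the charges by atom on the board, remembering that C8 holds the chlorine in both paths and C9 the hydrogen. The two former alkyne carbons of this path hold -0.14 e on C8 at the transition state of the substituted carbon at substituted carbon path and -0.26 e on C9.

Now the other path, with C3-C8 and C7-C9 as its pair. At the transition state of the substituted carbon at unsubstituted carbon path, C3-C8 and C7-C9 are about equally far along. Its two former alkyne carbons hold -0.27 e on C9 at the transition state of the substituted carbon at unsubstituted carbon path and -0.13 e on C8.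

Next come C7, C3 and the forming bonds, path against path. The two paths are about the same in the mean share of their change in bond order that the two forming bonds have made, the charge on C7, the charge on C3 and the synchronicity, all at the transition state.

We then look at the end of each path, the two products drawn above. The reaction energy in electronic energy between the separate, relaxed molecules of the two sides at ωB97M-V/def2-TZVP//B3LYP-D3(BJ)/def2-SVP in the gas phase on the substituted carbon at substituted carbon path, -97.6 kcal/mol, and that on the substituted carbon at unsubstituted carbon path, -97.3 kcal/mol, are about the same.

We finish with the barriers from the method that supplied the geometries. The barrier in electronic energy above the separated molecules at B3LYP-D3(BJ)/def2-SVP in the gas phase on the substituted carbon at substituted carbon path, -3.4 kcal/mol, and that on the substituted carbon at unsubstituted carbon path, -2.9 kcal/mol, are about the same.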